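`[BH3-:5][NH3+:3].C[Si](C)(C)C[N:8]=[CH2:9]`

Which bonds change in the step below, and how high is its barrier? N3 of `[BH3-:5][NH3+:3]` bears three hydrogens, among them H3, and a formal positive charge; the boron B5 joined to it bears three hydrogens, among them H5, and a formal negative charge. In `[CH2:9]=[N:8]C[Si](C)(C)C` N8 carries a trimethylsilylmethyl group and a double bond to C9, a methylene end. The reaction as drawn is `[BH3-:5][NH3+:3].C[Si](C)(C)C[N:8]=[CH2:9]>>[BH2:5][NH2:3].C[Si](C)(C)C[NH:8][CH3:9]`. The step drawn here, read from left to right, is a transfer of two hydrogens from an amine borane to an imine. H3-N3 breaks and H3-N8 forms; B5-H5 breaks and H5-C9 forms. C9-N8 drops to a single bond. New in `[CH3:9][NH:8]C[Si](C)(C)C` are the former H3 on N8 and the former H5 on C9, now a methyl carbon; in `[BH2:5][NH2:3]` B5 and N3 each bear two hydrogens and no formal charge. Gas phase, electronic energies, barriers from the separated molecules; the geometries come from B3LYP-D3(BJ)/def2-SVP. At B3LYP/def2-SVP this step's barrier is 10.8 kcal/mol, at B3LYP-D3(BJ)/def2-SVP 5.1 kcal/mol: a move by -5.7 kcal/mol. Of its class 73 steps are computed alike: for them that move has a median of -7.4 kcal/mol, and eight of ten lie between -8.2 kcal/mol and -6.1 kcal/mol: this step lies over the upper end of that span. The barrier at B3LYP-D3(BJ)/def2-SVP of a next step computed alike is estimated by its barrier at B3LYP/def2-SVP with the class's median added, give or take 1.3 kcal/mol: the sum lay that near in eight of ten or more of the steps counted. If nothing is added, this step's barrier at B3LYP/def2-SVP is 5.7 kcal/mol off the one at B3LYP-D3(BJ)/def2-SVP; with the median added the sum reads 3.4 kcal/mol and misses by 1.7 kcal/mol: outside the allowance. This step does not belong to the 73 steps counted. With the geometries unchanged, a better level, ωB97M-V/def2-TZVP, gives this step a barrier of 13.0 kcal/mol.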